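In `COc1ccc([S@@:3](=[O:5])[C@@H:2](C)[CH3:1])cc1>>COc1ccc([S:3][OH:5])cc1.C[CH:2]=[CH2:1]`, the sulfur S3 on the left is bonded to the oxygen O5, to a benzene ring bearing a methoxy group para to sulfur, and to C2, the central carbon of an isopropyl group. The step drawn here, read from left to right, is a sulfoxide syn elimination. C2 carries one hydrogen and two methyl carbons. One of these methyl carbons is C1, and one of the three hydrogens on C1 is H1. The reactant is the single molecule `COc1ccc([S@@](=O)C(C)C)cc1`, with its sulfur drawn as a stereocentre. The right-hand side holds two molecules. One is the sulfenic acid `COc1ccc([S:3][OH:5])cc1`, in which S3 has two neighbours, the ring and O5, and O5 carries the former H1. The other is propene, `[CH2:1]=[CH:2]C`, with the second methyl group of the isopropyl unit on C2. H1 passes from C1 to O5: H1-O5 forms and H1-C1 breaks. C2-S3 breaks as well, and C1-C2 rises to a double bond. The sulfur-oxygen bond is drawn double on the left and single on the right. Both levels are run on one set of geometries, from B3LYP-D3(BJ)/def2-SVP; all energies are electronic energies in the gas phase; reaction energies are differences between the separate, relaxed molecules of the two sides. For this step the calculation gives a reaction energy of 19.1 kcal/mol at M06-2X/def2-TZVP and of 21.1 kcal/mol at ωB97M-V/def2-TZVP; the shift is +2.0 kcal/mol. Among the 87 steps counted for this class, the shift has its median at +1.9 kcal/mol; +1.5 kcal/mol to +2.3 kcal/mol holds eight of ten; this step, one of those counted, lies inside that span. For a further step in this class, the estimate of the reaction energy at ωB97M-V/def2-TZVP is the value at M06-2X/def2-TZVP plus 1.9 kcal/mol, usually to within 0.4 kcal/mol, as far as that span reaches from the median; it is the shift's spread that the margin measures: how near either level comes to the true value is another matter. Worked on this step, 19.1 kcal/mol plus 1.9 kcal/mol makes 21.0 kcal/mol; at ωB97M-V/def2-TZVP the calculation gives 21.1 kcal/mol, 0.1 kcal/mol away, inside the margin.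

How often such an estimate holds was counted on some computed cases of the class; for further cases it may hold less often.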